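The reactant `Oc1cn[nH]c1` is a five-membered ring with two adjacent nitrogen atoms. With its labels it is written `c1[c:7]([OH:9])[cH:3][n:6][nH:4]1`. The hydroxyl oxygen O9 sits on C7. The neighbouring ring carbon C3 carries one hydrogen and is joined to N6, which bears no hydrogen, and N6 is joined in turn to N4, which bears one. In the product `C1=[C+:7][C@@H:3]([OH:9])[N-:6][NH:4]1` the hydroxyl group stands on C3, which now has four substituents. C7 is drawn with a positive formal charge and N6 with a negative one. Two bonds therefore change as drawn: O9-C3 forms and O9-C7 breaks. C3 and C7 are themselves bonded, so the reacting atoms close a ring of three at the transition state, and no second molecule takes part.

What would one expect from these structures alone? The forecaster reasoned that the reactant is a well-stabilized conjugated ring and that the product gives this up. It reasoned further that the product separates charge with nothing around it to screen the charges, so that it should lie high above the reactant. The forecaster concluded that the barrier should be the reaction energy plus an extra cost for the bridged arrangement. From the same argument the forecaster inferred that the transition state should come late. On the sequence, the forecaster argued that the oxygen could reach C3 only once the bond to C7 had been stretched, so that the breaking was expected to run ahead of the forming. The forecaster assumed a single continuous passage, since it pictured no intermediate between the two ends.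

Before the path is followed, two conventions are needed. On the energies: energies are given in electronic energy at B3LYP-D3(BJ)/def2-SVP in the gas phase, unless something else is named, and a barrier is counted from the minimum at the reactant end of the path. On the electronic descriptors: the charges are IAO charges and the bond orders are of Wiberg's kind, in the IAO basis.

The place to look near the reactant end is the position of O9 relative to its two carbon partners. There, 3% into the stretch of the path in which the bonds change, the electronic energy at B3LYP-D3(BJ)/def2-SVP in the gas phase stands at 68.4 kcal/mol above the minimum at the reactant end of the path; O9-C3 is 2.13 Å long (bond order 0.05), O9-C7 is 1.47 Å long (0.94).

The next thing to inspect is the region where O9 is held by both carbons of the three-membered ring. The calculation gives the following: 50% into that stretch the energy stands at 114.1 kcal/mol; O9-C3 is 1.63 Å long (bond order 0.65), O9-C7 is 1.76 Å long (0.56). As for the location of the saddle point, the transition state lies at 49% of the stretch of the path in which the bonds change. On that question, the blind forecast that the transition state would be late does not hold: judged by how far the bond changes have come, the transition state is central.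

How high is the top of the path? The calculation gives a barrier of 114.1 kcal/mol in electronic energy above the minimum at the reactant end of the path at B3LYP-D3(BJ)/def2-SVP in the gas phase. A single-point energy on the same geometries yields a barrier of 109.8 kcal/mol in electronic energy above the minimum at the reactant end of the path at ωB97M-V/def2-TZVP//B3LYP-D3(BJ)/def2-SVP in the gas phase. On the height, the blind forecast of 70.0 kcal/mol for the barrier in electronic energy above the minimum at the reactant end of the path at B3LYP-D3(BJ)/def2-SVP in the gas phase came out 44.1 kcal/mol too low.

Do the two oxygen bonds change one by one or jointly? For the new bond, O9-C3 reaches half of its change at 44% of the stretch of the path in which the bonds change. For the old one, O9-C7 reaches half of its change at 50% of that stretch. On the sequence, the blind forecast that O9-C7 would change before O9-C3 along the path has the numbers leaning against it: they put O9-C3 ahead, though not by enough on every measure for a firm call. On the form of the path as a whole, the forecast that the path would run in one stage holds: the path runs in one stage.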